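On the left of `C[Si-:5](C)[S@H+:9]CCc1ccccc1>>C[SiH:5](C)[S:9]CCc1ccccc1`, Si5 carries two methyl groups and a formal negative charge. Right next to it, S9 carries a formal positive charge, the hydrogen H9 and a two-carbon chain that ends in a phenyl ring. On the right of the arrow both formal charges are gone. The methyl groups and the chain stay on the atoms they started on, and Si5 and S9 are bonded on both sides of the arrow. What the drawing changes is the place of one hydrogen: the S9-H9 bond breaks and the Si5-H9 bond forms.

As drawn, from left to right, this step is a shift of a hydrogen from sulfur to silicon in the Lewis adduct of a silylene with a single thiol molecule, the second half of the insertion into the S-H bond, computed in the gas phase.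

As someone who makes molecules, I want one number from a calculation like this: how high is the barrier for that hop of H9? The question I tend to skip comes straight after it: how much does the number depend on the level used? The saddle point and the minima on both sides were optimised at B3LYP-D3(BJ)/def2-SVP. Every other level here is a single point on those geometries. The atoms stay put from one level to the next, and the energy recipe is what changes.

One convention before the energies: unless something else is named, an energy here is an electronic energy at B3LYP-D3(BJ)/def2-SVP in the gas phase and a barrier is counted from the reactant at its lowest located minimum.

Take the shifts ahead of the barriers, starting with a change of basis set alone: going from B3LYP-D3(BJ)/def2-SVP to B3LYP-D3(BJ)/6-31G(d)//B3LYP-D3(BJ)/def2-SVP, in electronic energy in the gas phase, raises the barrier, counted from the reactant at its lowest located minimum, by 1.3 kcal/mol. Next comes a change of both functional and basis set: going from B3LYP-D3(BJ)/def2-SVP to M06-2X/def2-TZVP//B3LYP-D3(BJ)/def2-SVP, in electronic energy in the gas phase, raises the barrier, counted from the reactant at its lowest located minimum, by 3.3 kcal/mol. A further level of that kind is next in line: going from B3LYP-D3(BJ)/def2-SVP to ωB97M-V/def2-TZVP//B3LYP-D3(BJ)/def2-SVP, in electronic energy in the gas phase, raises the barrier, counted from the reactant at its lowest located minimum, by 4.2 kcal/mol. Two levels remain, one functional with two basis sets. With the first of the pair, going from B3LYP-D3(BJ)/def2-SVP to ωB97X-D/def2-SVP//B3LYP-D3(BJ)/def2-SVP, in electronic energy in the gas phase, raises the barrier, counted from the reactant at its lowest located minimum, by 1.8 kcal/mol. With the second, going from B3LYP-D3(BJ)/def2-SVP to ωB97X-D/def2-TZVP//B3LYP-D3(BJ)/def2-SVP, in electronic energy in the gas phase, raises the barrier, counted from the reactant at its lowest located minimum, by 2.2 kcal/mol.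

What, then, are the barriers themselves for H9 moving from S9 to Si5? Taking the levels in the same order, with the saddle point and the minima on both sides kept as optimised at B3LYP-D3(BJ)/def2-SVP, the barrier in electronic energy above the reactant at its lowest located minimum in the gas phase comes to 11.4 kcal/mol at B3LYP-D3(BJ)/def2-SVP, 12.7 kcal/mol at B3LYP-D3(BJ)/6-31G(d), 14.7 kcal/mol at M06-2X/def2-TZVP, 15.6 kcal/mol at ωB97M-V/def2-TZVP, 13.2 kcal/mol at ωB97X-D/def2-SVP and 13.6 kcal/mol at ωB97X-D/def2-TZVP.

What about the far end of the path? With the S9-H9 bond gone and the Si5-H9 bond in place, how much energy separates the adduct from the product? The geometry's own level comes in with a -51.8 kcal/mol reaction energy between the reactant and the product, each at its lowest located minimum, in electronic energy at B3LYP-D3(BJ)/def2-SVP in the gas phase. The change of basis set alone gives a -53.6 kcal/mol reaction energy between the reactant and the product, each at its lowest located minimum, in electronic energy at B3LYP-D3(BJ)/6-31G(d)//B3LYP-D3(BJ)/def2-SVP in the gas phase. Next stands a -53.9 kcal/mol reaction energy between the reactant and the product, each at its lowest located minimum, in electronic energy at M06-2X/def2-TZVP//B3LYP-D3(BJ)/def2-SVP in the gas phase. After that stands a -54.2 kcal/mol reaction energy between the reactant and the product, each at its lowest located minimum, in electronic energy at ωB97M-V/def2-TZVP//B3LYP-D3(BJ)/def2-SVP in the gas phase. The final pair opens with a -55.6 kcal/mol reaction energy between the reactant and the product, each at its lowest located minimum, in electronic energy at ωB97X-D/def2-SVP//B3LYP-D3(BJ)/def2-SVP in the gas phase. It ends with a -56.6 kcal/mol reaction energy between the reactant and the product, each at its lowest located minimum, in electronic energy at ωB97X-D/def2-TZVP//B3LYP-D3(BJ)/def2-SVP in the gas phase.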